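`N#C/[CH:9]=[CH:8]/Cl.C[C:3](=[O:6])[O:10][OH:1]>>N#C[C@@H:9]1[C@@H:8](Cl)[O:1]1.C[C:3]([OH:6])=[O:10]`

`N#C/[CH:9]=[CH:8]/Cl.FC(F)(F)[C:3](=[O:6])[O:10][OH:1]>>N#C[C@@H:9]1[C@@H:8](Cl)[O:1]1.FC(F)(F)[C:3]([OH:6])=[O:10]`

As drawn, from left to right, either reaction is an epoxidation of an alkene by a peracid (the Prilezhaev reaction).

The one change between the two structures is the group on C3 of the peracid: a methyl group in the methyl member, a trifluoromethyl group in the trifluoromethyl member. The alkene is the same in both, a carbon-carbon double bond, C9-C8, with a cyano group on C9 and a chlorine on C8. The peracid is peracetic acid in the methyl member and trifluoroperacetic acid in the trifluoromethyl member. Its reacting end is a short chain: C3 carries the carbonyl oxygen O6 and the singly bonded O10, O10 is joined to O1, and O1 carries H1. In both reactions C9-O1 and C8-O1 form, O1-O10 breaks, O1-H1 breaks and H1-O6 forms. C9-C8 drops to a single bond, C3-O6 drops to a single bond, and C3-O10 rises to a double bond. The changed group sits on C3, which neither gains nor loses a bond as drawn; C3 is bonded to O10, which loses O1, and to O6, which gains H1. Both members give the same epoxide, a three-membered ring of two carbons and one oxygen that keeps the cyano group and the chlorine. The other product is acetic acid from the methyl member and trifluoroacetic acid from the trifluoromethyl member.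

One set of geometries, from B3LYP-D3(BJ)/def2-SVP, serves both levels; the zero of both barriers is the separated molecules; gaps of 1.0 kcal/mol or less are left uncalled; the kind of energy and the medium stay the same throughout: electronic energy, in the gas phase.

At M06-2X/def2-TZVP, the methyl member has a barrier of 37.7 kcal/mol and the trifluoromethyl member one of 33.5 kcal/mol; the trifluoromethyl member's is the lower by 4.2 kcal/mol.

At ωB97M-V/def2-TZVP the barrier is 34.2 kcal/mol for the methyl member and 29.1 kcal/mol for the trifluoromethyl member, a gap of 5.1 kcal/mol with the trifluoromethyl member as the lower.

Going from M06-2X/def2-TZVP to ωB97M-V/def2-TZVP, the barrier of the methyl member moves by -3.5 kcal/mol, that of the trifluoromethyl member by -4.4 kcal/mol: the gap (the trifluoromethyl member's barrier less the methyl member's) goes from -4.2 kcal/mol to -5.1 kcal/mol and so moves by 0.9 kcal/mol.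

For the 570 pairs counted in this class, which 412 reactions make up, 4.1 kcal/mol is the median size of a barrier's move and 0.2 kcal/mol that of a gap's; eight of ten gaps move by 0.5 kcal/mol or less; 443 of the pairs have a gap that is called at M06-2X/def2-TZVP: at ωB97M-V/def2-TZVP the order is kept in 422 of these, turned round in none and too close to call in 21; this pair is among those counted.

As for a further pair of this class, the estimate of the gap at ωB97M-V/def2-TZVP is the gap at M06-2X/def2-TZVP, to within 0.5 kcal/mol in eight cases of ten; against a gap's 0.2 kcal/mol, a barrier's own median move is 4.1 kcal/mol: twice as much or more; how true either level is lies outside these numbers.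

Here the gap moves by 0.9 kcal/mol, which is beyond the allowance of 0.5 kcal/mol; the pair's order holds: the trifluoromethyl member has the lower barrier at M06-2X/def2-TZVP and at ωB97M-V/def2-TZVP.

How often such an estimate holds was counted on some computed cases of the class; for further cases it may hold less often.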